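A cyano group changing seats: the forecaster thought of that at once on seeing `N#[C:5][CH2:2]/[C:4](N)=[N:7]/O` next to `N#[C:5][N:7](O)[C:4](N)=[CH2:2]`. I follow the reasoning from there.

I read the structures myself. C5 is the carbon of the cyano group. In the reactant it hangs on C2, the methylene carbon. C2 is joined to C4, which bears the amino group and is doubly bonded to N7. N7 bears the hydroxy group. In the product C5 sits on N7. The bond C2-C5 breaks. The bond N7-C5 forms. C2-C4 rises to a double bond. C4-N7 drops to a single bond. The reacting atoms C5, C2, C4 and N7 make a ring of four atoms at the transition state.

Now the forecaster's argument. The forecaster pictured the cyano carbon bridging both ends of the three-atom frame at the saddle point. It reasoned that this carbon would have to grip C2 and N7 at once with one lobe, so the shift should be costly. The forecaster thought that the amino group on C4 would steady positive character there, and that N7 would take up the migrating carbon readily, so the barrier should be trimmed somewhat. For the geometry, the forecaster expected both partial bonds to be stretched to about equal degrees, with the forming bond expected to be a touch the shorter of the two. The forecaster judged that the product would give up the conjugation of its starting frame, so the reaction should be somewhat uphill, which would push the saddle point toward the product side. It reasoned that the bridged shape of the shift would keep the saddle point in the middle all the same, so its guess was central.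

I commit to that and turn to the calculation. Geometry comes before energy. I take the forming bond. The optimised saddle point has an N7-C5 distance of 1.46 Å at the transition state. For this contact, the forecast of 2.05 Å for N7-C5 came out 0.59 Å too long. Next the breaking bond. It starts from a C2-C5 distance of 1.46 Å at the reactant end of the path. The computed saddle point shows a C2-C5 distance of 1.95 Å at the transition state. The forecast of 2.10 Å for C2-C5 came out 0.15 Å too long, which counts as a hit.

How far have the bonds come? A convention is needed: the bond orders are of Wiberg's kind, in the IAO basis and the charges are IAO charges. By that measure N7-C5 has made 76% of its change in bond order at the transition state, and C2-C5 has made 54% of its change in bond order. Put into one figure, on average the two forming and breaking bonds stand at 65% of their change in bond order. The calculation also finds that the path runs in one stage. On where the saddle point lies: the blind forecast that the transition state would be central does not hold: the saddle point is late.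

The energy remains. I fix the convention: energies are given in electronic energy at B3LYP-D3(BJ)/def2-SVP in the gas phase, unless something else is named, and a barrier is counted from the minimum at the reactant end of the path. The two minima are separated by a 25.7 kcal/mol reaction energy in electronic energy between the minima at the two ends of the path at B3LYP-D3(BJ)/def2-SVP in the gas phase. The climb to the four-membered saddle point comes out as a 64.2 kcal/mol barrier in electronic energy above the minimum at the reactant end of the path at B3LYP-D3(BJ)/def2-SVP in the gas phase. As to its height, the blind forecast of 48.0 kcal/mol for the barrier in electronic energy above the minimum at the reactant end of the path at B3LYP-D3(BJ)/def2-SVP in the gas phase came out 16.2 kcal/mol too low.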